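`CC(=O)[CH:2]=[N+:4]=[N-:7].CS[CH:8]=[CH2:3]`

An acetyl group and one hydrogen sit on C2 of the diazo compound, and a methylthio group and one hydrogen sit on C8 of the alkene, in the reaction as drawn: `CC(=O)[CH:2]=[N+:4]=[N-:7].CS[CH:8]=[CH2:3]>>CS[C@@H:8]1[N:7]=[N:4][C@@H:2](C(C)=O)[CH2:3]1`. As drawn, from left to right, this step is a 1,3-dipolar cycloaddition of a diazo compound to an alkene.

On the left, diazoacetone carries the three-atom chain C2, N4, N7, with a formal positive charge on N4 and a formal negative charge on N7. The carbonyl carbon of the acetyl group is joined directly to C2. In the other molecule, methyl vinyl sulfide, C8 is the alkene carbon bonded to sulfur and C3 is the methylene end, with two hydrogens. On the right stands one molecule, built on a five-membered ring of three carbons and two nitrogens. The new bonds are C2-C3 and N7-C8. C2-N4 drops to a single bond, and C3-C8 drops to a single bond. No link between two atoms is gone on the product side, and N4 and N7 carry no formal charge there. In the ring, C3 is a methylene group between C2 and C8. Both C2 and C8 are drawn as stereocentres.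

Each reaction energy is taken between the separate, relaxed molecules of the two sides; the geometries come from B3LYP-D3(BJ)/def2-SVP and stay the same at both levels; the energies are electronic, in the gas phase. The reaction energy of this step is -21.2 kcal/mol at B3LYP/def2-SVP, -27.5 kcal/mol at B3LYP-D3(BJ)/def2-SVP; the shift is -6.3 kcal/mol. Over 719 counted steps of this class, the shift has a median of -7.8 kcal/mol, eight of ten from -9.7 kcal/mol to -6.3 kcal/mol; this step, one of those counted, lies at the upper end of that span. For a further step in this class, the estimate of the reaction energy at B3LYP-D3(BJ)/def2-SVP is the value at B3LYP/def2-SVP less 7.8 kcal/mol, allowing 1.9 kcal/mol (how far that span reaches from its median); such a margin covers the move from one level to the other and says nothing of the error left at the second. Worked on this step, -21.2 kcal/mol less 7.8 kcal/mol makes -29.0 kcal/mol; the value computed at B3LYP-D3(BJ)/def2-SVP is -27.5 kcal/mol; the two values lie 1.5 kcal/mol apart, inside the margin.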